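The bonds to be made and broken can be read off the step as drawn: `C/[N:3]=[N+:1](\C)[N-:4]C.C1[CH:2]=[CH:5]1>>C[N:3]1[N:1](C)[N:4](C)[C@H:5]2C[C@@H:2]12`. N3-C2 and N4-C5 are the two new bonds. No bond is drawn as lost outright, but N3-N1 drops to a single bond, and C2-C5 drops to a single bond.

What do the two partners bring to this? In the open chain of nitrogens, each of the three carries a methyl group, N1 bears the formal positive charge and N4 the formal negative charge. The other partner is a three-membered ring, with C2 and C5 joined by its double bond and both bonded to a methylene group. The product has a five-membered ring of N3, N1, N4, C5 and C2, and this ring shares C2-C5 with the three-membered ring. The step drawn here, read from left to right, is a 1,3-dipolar cycloaddition of an azimine to an alkene.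

Where does the path have its saddle point? The saddle point and the minima on both sides were optimised at B3LYP-D3(BJ)/def2-SVP, and every other level here is a single point on those geometries. At the saddle point the reacting atoms form a ring of five atoms, and its shape is endo.

How high is the barrier at the geometry's own level? For the energies, unless something else is named, an energy here is an electronic energy at B3LYP-D3(BJ)/def2-SVP in the gas phase, and a barrier is counted from the separated molecules. The calculation arrives at a barrier of 8.4 kcal/mol in electronic energy above the separated molecules at B3LYP-D3(BJ)/def2-SVP in the gas phase.

What do the other levels give? Take first the level that keeps the basis set of the geometry. This single point yields a barrier of 7.2 kcal/mol in electronic energy above the separated molecules at PBE0-D3(BJ)/def2-SVP//B3LYP-D3(BJ)/def2-SVP in the gas phase. Two levels share another basis set. The first of them yields a barrier of 10.6 kcal/mol in electronic energy above the separated molecules at M06-2X/6-311+G(d,p)//B3LYP-D3(BJ)/def2-SVP in the gas phase. The second arrives at a barrier of 13.1 kcal/mol in electronic energy above the separated molecules at ωB97X-D/6-311+G(d,p)//B3LYP-D3(BJ)/def2-SVP in the gas phase.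

And the reaction energy, from the separate molecules to the product? The geometry's own level yields a -56.5 kcal/mol reaction energy in electronic energy between the separate, relaxed molecules of the two sides at B3LYP-D3(BJ)/def2-SVP in the gas phase. The next single point has a -64.6 kcal/mol reaction energy in electronic energy between the separate, relaxed molecules of the two sides at PBE0-D3(BJ)/def2-SVP//B3LYP-D3(BJ)/def2-SVP in the gas phase. Then comes a -59.4 kcal/mol reaction energy in electronic energy between the separate, relaxed molecules of the two sides at M06-2X/6-311+G(d,p)//B3LYP-D3(BJ)/def2-SVP in the gas phase. The fourth level has a -59.1 kcal/mol reaction energy in electronic energy between the separate, relaxed molecules of the two sides at ωB97X-D/6-311+G(d,p)//B3LYP-D3(BJ)/def2-SVP in the gas phase.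

How far does each barrier stand from the one at the geometry's own level? Taking the levels in the order used for the barriers, set against B3LYP-D3(BJ)/def2-SVP, PBE0-D3(BJ)/def2-SVP//B3LYP-D3(BJ)/def2-SVP lowers the barrier, counted from the separated molecules, by 1.2 kcal/mol, both in electronic energy in the gas phase. For the first level with the other basis set, set against B3LYP-D3(BJ)/def2-SVP, M06-2X/6-311+G(d,p)//B3LYP-D3(BJ)/def2-SVP raises the barrier, counted from the separated molecules, by 2.2 kcal/mol, both in electronic energy in the gas phase. For the second, set against B3LYP-D3(BJ)/def2-SVP, ωB97X-D/6-311+G(d,p)//B3LYP-D3(BJ)/def2-SVP raises the barrier, counted from the separated molecules, by 4.7 kcal/mol, both in electronic energy in the gas phase.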